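The 2-furyl member: `C[N+:3]([B-:5](F)(F)[CH2:6][C:9](c1ccco1)=[CH2:4])=[CH2:2]>>C[N:3]([B:5](F)F)[CH2:2][CH2:4][C:9](c1ccco1)=[CH2:6]`

The 3-cyanophenyl member: `C[N+:3]([B-:5](F)(F)[CH2:6][C:9](c1cccc(C#N)c1)=[CH2:4])=[CH2:2]>>C[N:3]([B:5](F)F)[CH2:2][CH2:4][C:9](c1cccc(C#N)c1)=[CH2:6]`

One class holds both reactions shown: taken from left to right as drawn, either one is a transfer of the allyl group from boron to the imine carbon within the adduct of an allylborane with an imine, over a ring of six, giving an aminoborane.

Same in both members: one molecule on the left-hand side, one on the right-hand side, and the same labelled atoms around the same skeleton. On the left-hand side, N3 carries a methyl group and a formal plus charge, and it is bonded to B5 and double-bonded to the methylene carbon C2. B5 carries two fluorines and a formal minus charge, and its fourth bond goes to the methylene carbon C6. C6 is bonded to C9, and C9 is double-bonded to the methylene end C4. On the right-hand side stands a neutral molecule: N3 and B5 have lost their formal charges, and B5 has three bonds.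

Now the bonds, the same for both members. The right-hand side has a new bond, C4-C2, and C6-B5 is gone. C9-C6 rises to a double bond. C4-C9 drops to a single bond, and so does N3-C2.

The one group that differs is the substituent on C9: a 2-furyl group in the 2-furyl member, a 3-cyanophenyl group in the 3-cyanophenyl member. On both sides it stands directly on C9, an atom whose bonds change. In the 2-furyl member, the ring oxygen is one ring bond from the carbon bonded to C9. In the 3-cyanophenyl member, the cyano group stands at the meta position, two ring bonds from the carbon bonded to C9.

What is compared throughout is the reaction energy at B3LYP-D3(BJ)/def2-SVP in the gas phase; the structures of reactants and products were optimised once, at B3LYP-D3(BJ)/def2-SVP, and their harmonic frequencies come from that level too; right-hand side less left-hand side, taken between the reactant and the product, each at its lowest located minimum: that is either member's reaction energy; reaction energies are ranked with their signs, the more negative being the lower, and not ranked at 1.0 kcal/mol or less apart; each free energy is that of ideal gases at 1 atm and 298.15 K.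

In electronic energy, -23.4 kcal/mol is computed as the reaction energy of the 2-furyl member, -24.0 kcal/mol as that of the 3-cyanophenyl member: a difference of 0.6 kcal/mol, too close to call.

In free energy the 2-furyl member shows a reaction energy of -21.2 kcal/mol, the 3-cyanophenyl member one of -22.3 kcal/mol: a difference of 1.1 kcal/mol, and the 3-cyanophenyl member lies lower.

The difference, the 3-cyanophenyl member's reaction energy less the 2-furyl member's, is itself a reaction energy: that of a formal exchange, the 3-cyanophenyl member's reaction run forwards and the 2-furyl member's run backwards.

The shifts from electronic energy to free energy are +2.2 kcal/mol (the 2-furyl member) and +1.7 kcal/mol (the 3-cyanophenyl member); the difference was -0.6 kcal/mol and becomes -1.1 kcal/mol: a change of 0.5 kcal/mol.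

In this class, where 182 pairs of 134 reactions are counted, the median sizes are 1.7 kcal/mol for the shift of a reaction energy and 0.5 kcal/mol for the change of a difference; in eight pairs out of ten the change stays at 0.9 kcal/mol or less; a lower member can be named in electronic energy in 102 pairs: in free energy the same member is lower in 87, the other in none, and the call is too close in 15; the pairs counted for the class include this pair.

For one more pair from the class, take the difference in free energy to be its value in electronic energy: within 0.9 kcal/mol of that value eight times out of ten; the ranking is kept in 87 of 102 ranked pairs; single reaction energies are shifted at least twice as much, 1.7 kcal/mol against 0.5 kcal/mol in the median; agreement between the two settings is counted; the accuracy of the harmonic treatment is a separate matter.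

This pair: a change of 0.5 kcal/mol in the difference, within the 0.9 kcal/mol that covers eight pairs in ten; and a ranking is possible in free energy (the 3-cyanophenyl member lower) but not in electronic energy.

How often such an estimate holds was counted on some computed cases of the class; for further cases it may hold less often.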